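Which bonds have to be made and broken to get from the left side to the right side of `COB(OC)[C:10]1=[CH:7][C@@:6]2(C)[N:8]=[N:5][C@@H:1]1[N:11]=[N:3]2>>COB(OC)[c:10]1[cH:1][n:5][n:8][c:6](C)[cH:7]1.[N:11]#[N:3]`?

C6-N3 and N11-C1 have to break, and no bond has to be made between atoms that were apart. The step drawn here, read from left to right, is a retro-Diels-Alder loss of dinitrogen from the bicyclic adduct of an azine and an alkyne. Let us take the molecules one at a time. The reactant has C1 and C6 as its two bridgehead carbons, and three bridges of two atoms each join them: N11 and N3, which are double-bonded to each other; N5 and N8, also double-bonded; and C10 and C7, a carbon-carbon double bond. The N11 and N3 bridge departs as dinitrogen, the second product, in which N3-N11 is drawn as a triple bond. The other product is a six-membered ring with two neighbouring nitrogens, built from the two remaining bridges and the bridgehead carbons. C6-N8, C6-C7, C1-N5 and C1-C10, single bonds in the reactant, gain double-bond character in that ring. N5-N8 and C7-C10, drawn double in the reactant, become ring bonds of the same kind. C6 carries a methyl group and C1 a hydrogen. C7 carries a hydrogen, and C10 a dimethoxyboryl group, attached through boron.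

Electronic energies in the gas phase are used throughout; by reaction energy is meant the difference between the separate, relaxed molecules of the two sides; both levels are run on one set of geometries, from B3LYP-D3(BJ)/def2-SVP. This step's reaction energy reads -55.6 kcal/mol at B3LYP-D3(BJ)/def2-SVP and -59.7 kcal/mol at B3LYP-D3(BJ)/def2-TZVP, a shift of -4.1 kcal/mol. In this class, with 44 steps counted, the shift has its median at -4.2 kcal/mol; -4.5 kcal/mol to -4.0 kcal/mol holds eight of ten; among those counted, this step lies inside that span. As to a further step of the class, its reaction energy at B3LYP-D3(BJ)/def2-SVP less 4.2 kcal/mol stands for the one at B3LYP-D3(BJ)/def2-TZVP, with a margin of 0.3 kcal/mol, that span's farthest reach from its median; what the margin covers is the shift's spread among the counted steps, not the error of either level. For this step the rule yields -55.6 kcal/mol less 4.2 kcal/mol, that is -59.8 kcal/mol; the value computed at B3LYP-D3(BJ)/def2-TZVP is -59.7 kcal/mol; the difference, 0.1 kcal/mol, is inside the margin.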